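I start with the step as drawn, `CC(C)[S:3][O:8][CH2:2][C:9]#[C:7]C(C)(C)C>>CC(C)[S@@:3](=[O:8])[C:7](C(C)(C)C)=[C:9]=[CH2:2]`. C7-S3 has to form, and C2-O8 has to break. Now I read the atoms one at a time. S3 carries the isopropyl group and is bonded to O8. O8 is bonded to the methylene carbon C2. C2 is bonded to C9, and C9 is triply bonded to C7, which carries the tert-butyl group. So the new bond joins S3 to the carbon that bears the tert-butyl group. In the product S3 holds O8 and C7. O8-S3 rises to a double bond. C9-C2 gains double-bond character. C7-C9 is drawn double in the product, so C7, C9 and C2 make up an allene. That settles what I am looking at.

As drawn, from left to right, this step is a [2,3]-sigmatropic rearrangement of a propargylic sulfenate to an allenyl sulfoxide.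

At the saddle point the reacting atoms form a ring of five atoms: S3, O8, C2, C9 and C7. The saddle point and the minima on both sides were optimised at B3LYP-D3(BJ)/def2-SVP. Every other level is a single point on those geometries.

I have three questions. What does each other level do to the barrier? How high is the barrier at each level? And what sign does the reaction energy take at each level?

The level is B3LYP-D3(BJ)/def2-SVP in the gas phase, the energies are given in electronic energy and a barrier is counted from the reactant at its lowest located minimum, unless something else is named. I take the shifts now, one level at a time. First comes the level with the same basis set as the geometry's own. With B3LYP-D3(BJ)/def2-SVP as the reference, PBE0-D3(BJ)/def2-SVP//B3LYP-D3(BJ)/def2-SVP gives a barrier, counted from the reactant at its lowest located minimum, that is 1.1 kcal/mol higher, in electronic energy in the gas phase. Next comes the level with another functional and another basis set. With B3LYP-D3(BJ)/def2-SVP as the reference, ωB97X-D/def2-TZVP//B3LYP-D3(BJ)/def2-SVP gives a barrier, counted from the reactant at its lowest located minimum, that is 1.9 kcal/mol higher, in electronic energy in the gas phase.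

Now I want the barriers themselves, in the same order, starting from the geometry's own level. The step has a 21.7 kcal/mol barrier above the reactant at its lowest located minimum, in electronic energy at B3LYP-D3(BJ)/def2-SVP in the gas phase. The next entry is a 22.8 kcal/mol barrier above the reactant at its lowest located minimum, in electronic energy at PBE0-D3(BJ)/def2-SVP//B3LYP-D3(BJ)/def2-SVP in the gas phase. I close the list of barriers with a 23.6 kcal/mol barrier above the reactant at its lowest located minimum, in electronic energy at ωB97X-D/def2-TZVP//B3LYP-D3(BJ)/def2-SVP in the gas phase.

That leaves the two ends of the path, and I keep the same order. I begin with a reaction energy that comes to 3.8 kcal/mol between the reactant and the product, each at its lowest located minimum, in electronic energy at B3LYP-D3(BJ)/def2-SVP in the gas phase. The next entry is a reaction energy that comes to 2.8 kcal/mol between the reactant and the product, each at its lowest located minimum, in electronic energy at PBE0-D3(BJ)/def2-SVP//B3LYP-D3(BJ)/def2-SVP in the gas phase. The last entry is a reaction energy that comes to -2.4 kcal/mol between the reactant and the product, each at its lowest located minimum, in electronic energy at ωB97X-D/def2-TZVP//B3LYP-D3(BJ)/def2-SVP in the gas phase.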